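When `C=CCOc1ccc(C(C)C)cc1` rearranges, what is the difference between its chair path and its boat path?

Let us start with what the two paths share. Both leave from that one molecule, and both make and break the same bonds. The fork is therefore a matter of shape, and the bond list stays as it is.

Here is the chair path as drawn: `CC(C)[c:9]1[cH:5][cH:10][c:1]([O:7][CH2:2][CH:4]=[CH2:12])[cH:3][cH:11]1>>CC(C)[C:9]1=[CH:5][C@H:10]([CH2:12][CH:4]=[CH2:2])[C:1](=[O:7])[CH:3]=[CH:11]1`. Read the labels slowly. O7 sits on the ring carbon C1, and the chain runs from O7 through C2 and C4 to the end carbon C12. C10 is a ring neighbour of C1, and the isopropyl group stands on C9, across the ring from C1.

Now the changes. The new bond C10-C12 forms and O7-C2 breaks. Around them, C1-O7 rises to a double bond, C2-C4 rises to a double bond, and C4-C12 drops to a single bond. Inside the ring, C10-C1 and C10-C5 each drop to a single bond, and C5-C9 rises to a double bond. The ring in which the bonds form and break runs through C10, C1, O7, C2, C4 and C12. At the saddle point, those atoms lie roughly as in the chair form of cyclohexane on one path and roughly as in the boat form on the other.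

The chair path ends at `[CH2:2]=[CH:4][CH2:12][C@H:10]1[CH:5]=[C:9](C(C)C)[CH:11]=[CH:3][C:1]1=[O:7]` and the boat path at `[CH2:2]=[CH:4][CH2:12][C@@H:10]1[CH:5]=[C:9](C(C)C)C=C[C:1]1=[O:7]`. Compare the two strings: they differ only in the marking at C10, which now carries a hydrogen and the chain. These are mirror images, and the hand drawn is arbitrary, since each path gives both.

That leaves some open questions. How high does each path go from the shared reactant? Which of the two bonds has come further at each saddle point? Do the two saddle points differ in how those bonds move?

Take each path up to its saddle point. The transition state is central in both paths.

Now for the heights. The setting, unless another is named: electronic energy, ωB97M-V/def2-TZVP//B3LYP-D3(BJ)/def2-SVP, the gas phase, with a barrier measured from the reactant at its lowest located minimum. Setting the two paths side by side, going from the chair path to the boat path raises the barrier in electronic energy above the reactant at its lowest located minimum at ωB97M-V/def2-TZVP//B3LYP-D3(BJ)/def2-SVP in the gas phase by 5.0 kcal/mol, from 40.2 kcal/mol to 45.2 kcal/mol. Of these two, the chair path is favoured over the boat path, of the paths computed.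

What sets the two transition states apart? Look at the bonds next, with one convention in hand: bond orders are Wiberg bond orders in the IAO basis, at B3LYP-D3(BJ)/def2-SVP. Which bond has come further on the chair path? There, O7-C2 is further along than C10-C12 at the chair transition state. And on the boat path? There, O7-C2 is further along than C10-C12 at the boat transition state.

Synchronicity is the next measure to compare, and the synchronicity at the boat transition state, 0.65, is smaller than that at the chair transition state, 0.72. As for the progress of the bonds themselves, the two paths are about the same in the mean share of their change in bond order that the two forming and breaking bonds have made, the share of its change in bond order that C10-C12 has made and the share of its change in bond order that O7-C2 has made, all at the transition state.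

The ends of the two paths come next. In the calculation, the reaction energy in electronic energy between the reactant and the product, each at its lowest located minimum at ωB97M-V/def2-TZVP//B3LYP-D3(BJ)/def2-SVP in the gas phase on the chair path, 8.3 kcal/mol, and that on the boat path, 8.3 kcal/mol, are about the same.

One comparison remains, from the energies that belong to the geometries themselves: the barrier in electronic energy above the reactant at its lowest located minimum at B3LYP-D3(BJ)/def2-SVP in the gas phase on the chair path, 34.4 kcal/mol, is lower than that on the boat path, 38.0 kcal/mol.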